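`C=[C:7]([C:1](=O)O)/[C:3](N)=[N:5]/N`

Two bonds carry this step. C1-N5 forms and C1-C7 breaks. The carboxyl carbon C1 leaves the carbon C7 and ends up on the nitrogen N5. The whole change is `C=[C:7]([C:1](=O)O)/[C:3](N)=[N:5]/N>>C=[C:7]=[C:3](N)[N:5](N)[C:1](=O)O`.

What lies between the two ends of that shift? In the reactant `C=[C:7]([C:1](=O)O)/[C:3](N)=[N:5]/N` the atom C7 is joined to C3, and C3 is joined to N5 by a double bond. The carboxyl group thus travels across a chain of three atoms, C7, C3 and N5.

What happens to the two bonds of this chain? As drawn, C3-N5 drops to a single bond, and C3-C7 rises to a double bond. C7 already holds a double bond to the terminal methylene carbon, so the product `C=[C:7]=[C:3](N)[N:5](N)[C:1](=O)O` has two double bonds meeting at C7.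

What shape does the saddle point take? The reacting atoms C1, C7, C3 and N5 form a ring of four atoms there. The saddle point and the minima on both sides were optimised at B3LYP-D3(BJ)/def2-SVP in the gas phase.

How high is the climb through this ring, and how much does the answer move when other levels are applied to the same structures? A convention comes ahead of any energy: unless something else is named, an energy here is an electronic energy at B3LYP-D3(BJ)/def2-SVP in the gas phase, and a barrier is counted from the minimum at the reactant end of the path.

What does the step to the second level do? In the calculation, going from B3LYP-D3(BJ)/def2-SVP to M06-2X/def2-TZVP//B3LYP-D3(BJ)/def2-SVP, in electronic energy in the gas phase, raises the barrier, counted from the minimum at the reactant end of the path, by 3.6 kcal/mol.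

And the step to the third level? Here, going from B3LYP-D3(BJ)/def2-SVP to ωB97M-V/def2-TZVP//B3LYP-D3(BJ)/def2-SVP, in electronic energy in the gas phase, raises the barrier, counted from the minimum at the reactant end of the path, by 2.3 kcal/mol.

Where do the barriers themselves stand, level by level? For the carboxyl shift, keeping the structures of the saddle point and of the minima on both sides as B3LYP-D3(BJ)/def2-SVP gave them, the barrier in electronic energy above the minimum at the reactant end of the path in the gas phase is 51.7 kcal/mol at B3LYP-D3(BJ)/def2-SVP, 55.3 kcal/mol at M06-2X/def2-TZVP and 54.0 kcal/mol at ωB97M-V/def2-TZVP.

What separates the two ends of the path? The geometry's own level yields a reaction energy of 20.3 kcal/mol in electronic energy between the minima at the two ends of the path at B3LYP-D3(BJ)/def2-SVP in the gas phase. The second level returns a reaction energy of 20.6 kcal/mol in electronic energy between the minima at the two ends of the path at M06-2X/def2-TZVP//B3LYP-D3(BJ)/def2-SVP in the gas phase. The third level comes to a reaction energy of 21.8 kcal/mol in electronic energy between the minima at the two ends of the path at ωB97M-V/def2-TZVP//B3LYP-D3(BJ)/def2-SVP in the gas phase.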